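`C[CH2:2][C:8](=[O:3])[C:1](N)(O)[OH:9]`

We have one change on the board: one of the two hydrogens on C2 of `CCC(=O)C(N)(O)O` is replaced by a methyl group, and that gives `CC(C)C(=O)C(N)(O)O`. Everything else stays as it was. Let us draw the hydrogen member's reaction with its labels: `C[CH2:2][C:8](=[O:3])[C:1](N)(O)[OH:9]>>N[C:1](O)=[O:9].C/[CH:2]=[CH:8]/[OH:3]`. The methyl member runs through the same atoms and gives `NC(=O)O` with `CC(C)=CO`.

Reading the drawing, O3-H9 and C8-H2 form, and O9-H9, C2-H2 and C1-C8 break. H9 moves from O9 to O3, H2 moves from C2 to C8, and the molecule comes apart in two. The changed group sits on C2, an atom whose bond to H2 breaks. What does a methyl group at that spot do to the barrier? How do the bonds to the two moving hydrogens stand at the transition state? And what charge sits on the reacting atoms?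

We fix our terms for the energies: the level is ωB97M-V/def2-TZVP//B3LYP-D3(BJ)/def2-SVP in the gas phase and the energies are given in electronic energy, unless something else is named; a barrier is counted from the minimum at the reactant end of the path. In the calculation, from the hydrogen member to the methyl member the barrier in electronic energy above the minimum at the reactant end of the path at ωB97M-V/def2-TZVP//B3LYP-D3(BJ)/def2-SVP in the gas phase goes down by 13.6 kcal/mol, from 77.1 kcal/mol to 63.5 kcal/mol.

Now we go to each transition state, and we need a convention for that: by bond order is meant the Wiberg bond order in the IAO basis, by charge the IAO charge, at B3LYP-D3(BJ)/def2-SVP. Where on the path do these saddle points stand? The transition state is central in both members.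

We begin at C2, the carbon we changed. How far has C2-H2 come against C1-C8? At the transition state of the hydrogen member, C2-H2 is further along than C1-C8, and at the transition state of the methyl member, C2-H2 is further along than C1-C8. The other end of the shift of H2 is C8-H2. Where does it stand against C1-C8? At the transition state of the hydrogen member, C8-H2 is further along than C1-C8, and at the transition state of the methyl member, C8-H2 is further along than C1-C8. What of the two bonds at H9? At the transition state of the hydrogen member, O3-H9 and O9-H9 are about equally far along, and at the transition state of the methyl member, O3-H9 and O9-H9 are about equally far along.

Setting the two members side by side, the two members are about the same in the mean share of their change in bond order that the several forming and breaking bonds have made, the charge on H9, the charge on O9, the charge on C1 and the charge on C8, all at the transition state. How evenly do the bonds change? The synchronicity at the transition state of the methyl member, 0.55, is smaller than that at the transition state of the hydrogen member, 0.69. And where does the path end? The calculation has it that the reaction energy in electronic energy between the minima at the two ends of the path at ωB97M-V/def2-TZVP//B3LYP-D3(BJ)/def2-SVP in the gas phase for the hydrogen member, -8.3 kcal/mol, is higher than that for the methyl member, -10.2 kcal/mol.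

Now the charges. C2 carries the changed group, and the charge on C2 at the transition state of the methyl member, 0.23 e, is more positive than that at the transition state of the hydrogen member, 0.01 e. H2 is the atom that moves from C2 to C8, and the charge on H2 at the transition state of the hydrogen member, 0.19 e, is more positive than that at the transition state of the methyl member, 0.15 e. O3 receives H9, and the charge on O3 at the transition state of the methyl member, -0.64 e, is more negative than that at the transition state of the hydrogen member, -0.58 e.

How does the charge on O3 go along with the barrier in this pair?

In this pair the lower barrier in electronic energy above the minimum at the reactant end of the path at ωB97M-V/def2-TZVP//B3LYP-D3(BJ)/def2-SVP in the gas phase goes with the more negative charge on O3 at the transition state.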